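On seeing the structures, the forecaster thought of a ring closure in one act between a four-carbon chain and a two-carbon double bond. What can be read off the drawing before any reasoning starts? The reaction is `CC(=O)O/[CH:8]=[CH:6]/[CH:5]=[CH2:1].NC(=O)[CH:3]=[CH2:2]>>CC(=O)O[C@@H:8]1[CH:6]=[CH:5][CH2:1][C@@H:3](C(N)=O)[CH2:2]1`. For the names, partner A is `[CH2:1]=[CH:5]/[CH:6]=[CH:8]/OC(C)=O`, which bears C1, C5, C6 and C8, and partner B is `[CH2:2]=[CH:3]C(N)=O`, which bears C2 and C3. C1-C3 forms and C8-C2 forms. The reacting atoms make a ring of six at the saddle point, and the path under study is the exo one, with the amide carbonyl s-cis to the C2-C3 double bond.

What would have to be known to guess a barrier? The forecaster reasoned that the acetoxy oxygen on C8 should push electron density into the chain and make C1 its best donor carbon. It thought that the amide carbonyl should make C2 the best acceptor carbon, and that C3 would be buffered by the carbonyl next to it. The forecaster argued that the pairing at hand would not join the best donor carbon with the best acceptor carbon, so the climb should cost somewhat more than in a well-paired case. For the geometry, the forecaster expected C8-C2 to be the shorter of the two new contacts and C1-C3 the longer. It reasoned that such distances, with the double bonds expected to be only partly shifted, should mark a central transition state.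

Which distance has to be known at the start? The one at the carbon that carries the amide group. The optimised saddle point has C1-C3 measuring 2.36 Å at the transition state, and on this contact the forecast of 2.36 Å for C1-C3 was exactly right, which counts as a hit. What of the other end of the chain, where the acetoxy group stands? There the structure shows C8-C2 measuring 2.14 Å. The forecast of 2.18 Å for C8-C2 was 0.04 Å too long, which counts as a hit. Where do these contacts end up? The finished ring has C1-C3 measuring 1.54 Å at the product end of the path and C8-C2 measuring 1.53 Å.

Does the path pause anywhere between the two ends? In the calculation, the path has a single stage.

Lengths alone do not say how much bonding there is, and a second yardstick is needed. A word on definitions: by bond order is meant the Wiberg bond order in the IAO basis, by charge the IAO charge, at B3LYP-D3(BJ)/def2-SVP. Between the two partners the saddle point carries a C1-C3 bond order of 0.30 at the transition state and a C8-C2 bond order of 0.40. How does electron density move between the molecules? By the computed charges, partner A has given up 0.06 e of charge at the transition state. Which pair of frontier orbitals lies closer? Here the gap from the HOMO of partner A to the LUMO of partner B at B3LYP-D3(BJ)/def2-SVP, 5.2 eV, is smaller than the gap from the HOMO of partner B to the LUMO of partner A at B3LYP-D3(BJ)/def2-SVP, 5.9 eV.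

Now the energy, and with it the question of what is being counted. The convention comes before any value: barriers are counted from the separated molecules; unless something else is named they are given in electronic energy, in the gas phase, at PBE0-D3(BJ)/def2-TZVP//B3LYP-D3(BJ)/def2-SVP. What does it cost to bend each molecule into shape, and what comes back? At the level of the geometry, the 22.9 kcal/mol of electronic energy to distort partner A, the 8.7 kcal/mol of electronic energy to distort partner B and the electronic interaction energy of -18.9 kcal/mol between them add up to the barrier of 12.7 kcal/mol in electronic energy above the separated molecules at B3LYP-D3(BJ)/def2-SVP in the gas phase. How high is the saddle point with the better basis? The single-point energy yields a barrier of 14.1 kcal/mol in electronic energy above the separated molecules at PBE0-D3(BJ)/def2-TZVP//B3LYP-D3(BJ)/def2-SVP in the gas phase. Set against that value, the blind forecast of 15.0 kcal/mol for the barrier in electronic energy above the separated molecules at PBE0-D3(BJ)/def2-TZVP//B3LYP-D3(BJ)/def2-SVP in the gas phase was 0.9 kcal/mol too high, which counts as a hit. What lies beyond the saddle point? The ring closure comes with a reaction energy of -50.1 kcal/mol in electronic energy between the separate, relaxed molecules of the two sides at PBE0-D3(BJ)/def2-TZVP//B3LYP-D3(BJ)/def2-SVP in the gas phase.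

One question remains: how far along its way is the system at the top? Measured by the new bonds, the two forming bonds have made 35% of their change in bond order on average at the transition state. As to the place of the saddle point on the path, the blind forecast that the transition state would be central does not hold: the transition state is early.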